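Notes to self on the loss of dihydrogen from `CO[CH2:4][C:7]([NH2:3])=[O:8]`. Start with what is drawn. C4 is a methylene carbon with a methoxy group on one side and the amide carbon C7 on the other. C7 carries the carbonyl oxygen O8 and the amino nitrogen N3. H4 sits on C4 and H3 sits on N3. With labels the step is `CO[CH2:4][C:7](=[O:8])[NH2:3]>>[H]/[N:3]=[C:7]1\[O:8][C@@H:4]1OC.[H][H]`.

Bookkeeping of the bonds. C4-H4 breaks and N3-H3 breaks. H4-H3 forms, which gives `[H][H]`. C4-O8 forms, so a ring of three atoms closes from C4, C7 and O8, and the nitrogen ends up outside that ring in `[H]/[N:3]=[C:7]1\[O:8][C@@H:4]1OC`. C7-O8 drops to a single bond, and C7-N3 rises to a double bond. The reacting atoms H4, C4, C7, N3 and H3, with O8, make up a ring of six atoms at the transition state.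

What would one expect from the structures alone? The forecaster reasoned that H4 would leave like a hydride and would meet a proton-like H3 from the nitrogen. It reasoned that the methoxy oxygen could ease the departure of H4 somewhat. The forecaster thought that O8 could only swing onto the carbon once that carbon was becoming electrophilic through the loss of H4. The stretching of the bond from carbon to H4 was therefore expected to come before the ring closure. The forecaster pictured hydrogen transfer and then ring closure as a path that would look like two stages within one transition state. It reasoned that two strong bonds to hydrogen would be given up for a weak small ring, so the reaction should be strongly uphill. From that the forecaster expected a late transition state and a very large barrier.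

Now along the path. Two conventions before any number: the bond orders are of Wiberg's kind, in the IAO basis; and the level is B3LYP-D3(BJ)/def2-SVP in the gas phase and the energies are given in electronic energy, unless something else is named; a barrier is counted from the minimum at the reactant end of the path.

Where is the top, and where do the two hydrogens and O8 stand there? The calculation finds that 28% into the stretch of the path in which the bonds change, the electronic energy at B3LYP-D3(BJ)/def2-SVP in the gas phase stands at 85.7 kcal/mol above the minimum at the reactant end of the path; H4-H3 is 0.88 Å long (bond order 0.64), C4-O8 is 2.18 Å long (0.23), C4-H4 is 1.90 Å long (0.17), N3-H3 is 1.58 Å long (0.23). For the height of the climb the calculation gives a barrier of 85.7 kcal/mol in electronic energy above the minimum at the reactant end of the path at B3LYP-D3(BJ)/def2-SVP in the gas phase. A single point with the second functional on the same geometry gives a barrier of 90.5 kcal/mol in electronic energy above the minimum at the reactant end of the path at ωB97M-V/def2-TZVP//B3LYP-D3(BJ)/def2-SVP in the gas phase. On the height: the blind forecast of 98.0 kcal/mol for the barrier in electronic energy above the minimum at the reactant end of the path at B3LYP-D3(BJ)/def2-SVP in the gas phase came out 12.3 kcal/mol too high. On the place of the top: the blind forecast that the transition state would be late holds: judged by how far the bond changes have come, the transition state is late.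

Next question: how do the hydrogen events stand relative to the ring closure? For the carbon side, C4-H4 is half changed at 16% of the stretch of the path in which the bonds change, whereas C4-O8 is half changed at 55% of that stretch. On the sequence: the blind forecast that C4-H4 would change before C4-O8 along the path holds: along the path C4-O8 lags behind C4-H4. The nitrogen side and the new dihydrogen can be held against the ring closure too: along the path N3-H3 changes before C4-O8, and along the path H4-H3 changes before C4-O8.

Does that sequence split the path into parts? On the shape of the path: the blind forecast that the path would run in two stages does not hold: the path has a single stage.

What remains to look at is the product end, namely the dihydrogen and the distance from O8 to C4 in the closing ring. By the calculation, 99% into the stretch of the path in which the bonds change, the electronic energy at B3LYP-D3(BJ)/def2-SVP in the gas phase stands at 69.2 kcal/mol above the minimum at the reactant end of the path; H4-H3 is 0.76 Å long (bond order 0.98), C4-O8 is 1.73 Å long (0.64), C4-H4 is 3.11 Å long (0.00), N3-H3 is 2.46 Å long (0.02).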